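Bromo member: `Br/[CH:4]=[CH:8]/[CH:5]=[CH2:9].C1CC1[CH:2]=[O:6]>>Br[C@@H:4]1[CH:8]=[CH:5][CH2:9][O:6][C@@H:2]1C1CC1`. Hydrogen member: `[CH2:4]=[CH:8][CH:5]=[CH2:9].C1CC1[CH:2]=[O:6]>>C1CC1[C@@H:2]1[CH2:4][CH:8]=[CH:5][CH2:9][O:6]1`.

The pair shown is made of two reactions of a single class: from left to right as drawn, a hetero-Diels-Alder reaction of a diene with a heterodienophile each time.

Single change between the two: the bromo member has a bromine on C4 of the diene, and the hydrogen member has a hydrogen in that position. Left-hand side, in each member: two separate molecules. One is the open-chain diene, with double bonds C4-C8 and C5-C9 joined through the single bond C8-C5. The other is cyclopropanecarbaldehyde, with its carbonyl C2-O6 and the cyclopropyl ring on C2. Right-hand side, in each member: one molecule, a six-membered ring made of C4, C8, C5, C9, O6 and C2. The right-hand side has two bonds that the left-hand side lacks: C4-C2 and C9-O6. C2-O6 drops to a single bond, and so do C4-C8 and C5-C9, which leaves those three double bonds gone. C8-C5 rises to a double bond. The bromine sits directly on C4, an atom whose bonds change, on both sides: on the left at the terminus of the diene, on the right on the ring carbon joined to C2 by the new bond. In the hydrogen member's product, C4 is a ring methylene at that spot.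

Neither the kind of energy nor the medium changes: each number is an electronic reaction energy in the gas phase; reactants and products keep the structures optimised at B3LYP-D3(BJ)/def2-SVP, at whichever level their energy is computed; lower means further towards the negative; at 1.0 kcal/mol or less apart, two reaction energies are too close to call; one definition serves both members: right-hand side less left-hand side, taken between the separate, relaxed molecules of the two sides. Taken at B3LYP-D3(BJ)/def2-SVP, the reaction energy is -23.9 kcal/mol in the bromo member's case and -22.6 kcal/mol in the hydrogen member's, so that the bromo member lies 1.3 kcal/mol lower. At B3LYP-D3(BJ)/def2-TZVP, -18.0 kcal/mol is computed as the reaction energy of the bromo member, -16.4 kcal/mol as that of the hydrogen member, so that the bromo member lies 1.6 kcal/mol lower. On paper, the hydrogen member's reaction forwards and the bromo member's backwards add up to an exchange, whose energy is the hydrogen member's reaction energy less the bromo member's. The shifts from B3LYP-D3(BJ)/def2-SVP to B3LYP-D3(BJ)/def2-TZVP are +5.9 kcal/mol (the bromo member) and +6.2 kcal/mol (the hydrogen member); the difference reads +1.3 kcal/mol at B3LYP-D3(BJ)/def2-SVP and +1.6 kcal/mol at B3LYP-D3(BJ)/def2-TZVP and so changes by 0.3 kcal/mol. In this class, where 527 pairs of 530 reactions are counted, by size, reaction energies shift by 6.7 kcal/mol in the median and differences change by 0.4 kcal/mol; eight in ten differences change by no more than 1.0 kcal/mol; ranking is possible at B3LYP-D3(BJ)/def2-SVP for 381 pairs: at B3LYP-D3(BJ)/def2-TZVP the ranking comes out the same in 360, opposite in 2, too close to call in 19; that count includes this pair. For one more pair from the class, no correction is applied: the difference at B3LYP-D3(BJ)/def2-SVP is taken over at B3LYP-D3(BJ)/def2-TZVP, and eight times out of ten that misses by 1.0 kcal/mol or less; the lower member stays the lower in 360 of 381 pairs that can be ranked; single reaction energies are shifted at least twice as much, 6.7 kcal/mol against 0.4 kcal/mol in the median; agreement between the two settings is counted; the accuracy of either level is a separate matter. In this pair the difference changes by 0.3 kcal/mol, within the rule's 1.0 kcal/mol; at B3LYP-D3(BJ)/def2-SVP as at B3LYP-D3(BJ)/def2-TZVP, the lower reaction energy belongs to the bromo member.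

How often such an estimate holds was counted on some computed cases of the class; for further cases it may hold less often.

B3LYP-D3(BJ)/def2-TZVP puts the reaction energies too high: on the same geometries ωB97M-V/def2-TZVP gives -25.3 kcal/mol for the bromo member and -24.1 kcal/mol for the hydrogen member.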